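The two reactions share the dipole `C/[N+:4]([CH2-:2])=[CH:5]/C`, which carries a methyl group on N4 and another on C5 and leaves C2 as a bare methylene end. The alkene partner is `C[CH:6]=[CH2:8]` in the methyl member and `COC[CH:6]=[CH2:8]` in the methoxymethyl member: C8 is a terminal methylene in both, and C6 bears the group that differs. The reaction of the methyl member is drawn as `C/[N+:4]([CH2-:2])=[CH:5]/C.C[CH:6]=[CH2:8]>>C[N:4]1[CH2:2][C@@H:6](C)[CH2:8][C@H:5]1C`. Two bonds form, C5-C8 and C2-C6, and a ring of five atoms closes through N4. C5-N4 drops to a single bond, and C8-C6 drops to a single bond. The change sits on an atom that gains a bond: C6 carries a methyl group in one member and a methoxymethyl group in the other, whose oxygen is attached to the carbon on C6 and bears a methyl group of its own.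

From the structures one would expect the dipole to act as the electron-rich partner and the alkene as the electron-poor one. The forecaster reasoned that the methyl group would make the alkene a slightly worse acceptor. The forecaster argued that the oxygen of the methoxymethyl group should pull the alkene orbitals down through the carbon chain. The forecaster concluded that the methoxymethyl member would have the lower barrier, and it guessed a size for the gap.

The level is ωB97M-V/def2-TZVP//B3LYP-D3(BJ)/def2-SVP in the gas phase, the energies are given in electronic energy and a barrier is counted from the separated molecules, unless something else is named. The blind forecast that the methoxymethyl member would have the lower barrier holds: the barrier in electronic energy above the separated molecules at ωB97M-V/def2-TZVP//B3LYP-D3(BJ)/def2-SVP in the gas phase for the methyl member, 2.5 kcal/mol, is higher than that for the methoxymethyl member, -0.1 kcal/mol. On the size of the gap, the blind forecast of 1.2 kcal/mol for the gap by which the methoxymethyl member would lie below the other, both barriers taken in electronic energy above the separated molecules at ωB97M-V/def2-TZVP//B3LYP-D3(BJ)/def2-SVP in the gas phase, came out 1.4 kcal/mol too small, which counts as a hit. From one member to the other, the barrier in electronic energy above the separated molecules at ωB97M-V/def2-TZVP//B3LYP-D3(BJ)/def2-SVP in the gas phase of the methoxymethyl member lies 2.6 kcal/mol below that of the methyl member.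

The calculation locates an exo transition state for each member, with a ring of five reacting atoms. How far has each new bond come in each of them? Bond orders are Wiberg bond orders in the IAO basis and charges are IAO charges, at B3LYP-D3(BJ)/def2-SVP. The varied group stands on C6, and the new bond at that atom is C2-C6, with C5-C8 closing at C8. C5-C8 and C2-C6 are about equally far along at the transition state of the methyl member, and at the transition state of the methoxymethyl member, C5-C8 and C2-C6 are about equally far along. The transition state is early in both members. Across the pair, the two members are about the same in the share of its change in bond order that C5-C8 has made, the share of its change in bond order that C2-C6 has made, the charge on C5, the charge on C2, the charge on C8 and the charge on C6, all at the transition state.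

The step ends in `C[C@H]1C[C@@H](C)N(C)C1` for the methyl member and in `COC[C@@H]1C[C@H](C)N(C)C1` for the methoxymethyl member. For these end points, the reaction energy in electronic energy between the separate, relaxed molecules of the two sides at ωB97M-V/def2-TZVP//B3LYP-D3(BJ)/def2-SVP in the gas phase for the methoxymethyl member, -73.3 kcal/mol, is lower than that for the methyl member, -71.3 kcal/mol. Last, the barrier in electronic energy above the separated molecules at B3LYP-D3(BJ)/def2-SVP in the gas phase for the methyl member, -0.6 kcal/mol, is higher than that for the methoxymethyl member, -4.4 kcal/mol.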